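In the step `c1ccc([S@:3]([CH2:2][CH:5]=[CH2:8])=[O:9])nc1>>c1ccc([S:3][O:9][CH2:8][CH:5]=[CH2:2])nc1`, which bonds change between which atoms, and what barrier does the calculation give?

The step drawn here, read from left to right, is a [2,3]-sigmatropic rearrangement of an allylic sulfoxide or selenoxide (the Mislow-Evans type).

The bond to be made is C8-O9, and the bond to be broken is C2-S3. The reactant `[CH2:8]=[CH:5][CH2:2][S@:3](=[O:9])c1ccccn1` is a sulfoxide: S3 carries O9 through a drawn double bond, the allyl chain through C2, and a pyridine ring through the ring carbon next to the ring nitrogen. In that chain C2 is a methylene attached to S3, C5 bears one hydrogen, and C8 is the terminal methylene of the double bond to C5. The product `[CH2:2]=[CH:5][CH2:8][O:9][S:3]c1ccccn1` is a sulfenate ester in which the allyl chain is attached to O9 through C8, and C2 is the terminal methylene. C8-C5 drops to a single bond, C5-C2 rises to a double bond, and S3-O9 drops to a single bond. S3 is a stereocentre as drawn in the reactant and carries no stereo mark in the product. At the saddle point the reacting atoms S3, C2, C5, C8 and O9 form a ring of five atoms.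

The zero of every barrier is the reactant at its lowest located minimum; one level serves throughout, B3LYP-D3(BJ)/def2-SVP, and the energies are electronic; no structure was relaxed in a solvent model: each such model acts on the gas-phase geometries as they are. For this step a barrier of 12.1 kcal/mol in the gas phase stands beside one of 13.2 kcal/mol in a conductor-like polarizable continuum model of toluene: the change of medium shifts the barrier by +1.1 kcal/mol. Across the 157 steps counted in this class, this change of medium moves the barrier by +1.5 kcal/mol in the median; +1.0 kcal/mol to +1.8 kcal/mol covers eight of ten steps; this step, itself counted, lies within that span. If a further step of this class is in question, the class's rule gives that step's barrier in the conductor-like model of toluene as the one in the gas phase plus 1.5 kcal/mol; the margin on that is 0.5 kcal/mol (so far does the span reach from its median); no error of a continuum model is in that margin, only the spread of the shift. With this step's own numbers the rule reads 12.1 kcal/mol plus 1.5 kcal/mol, or 13.6 kcal/mol, beside 13.2 kcal/mol computed in the conductor-like model of toluene, and that leaves 0.4 kcal/mol, inside the margin; the barrier in the gas phase, left as it is, lies 1.1 kcal/mol from the value computed in the conductor-like model of toluene. B3LYP-D3(BJ)/def2-SVP puts this step's gas-phase barrier too low: on the same geometries ωB97M-V/def2-TZVP gives 24.8 kcal/mol.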